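Student: How high is the barrier when `CC1(C)CCOC1` falls apart into `C=C` and `CC(C)C=O`, and what does the transition state look like?

Tutor: Let us start where a forecaster started who had only the drawn structures. The forecaster pictured a cyclic transfer of a hydrogen across a saturated ring ether, with all the changes packed into one transition state. The drawn reaction is `C[C:5]1(C)[CH2:7][O:9][CH2:6][CH2:8]1>>[CH2:6]=[CH2:8].C[CH:5](C)[CH:7]=[O:9]`. The five-membered ring holds O9, C6, C8, C5 and C7, and C5 carries two methyl groups. H7 sits on C7. To reach the products, C7-H7 breaks and C5-H7 forms, while the ring opens at two places: O9-C6 breaks and C5-C8 breaks. C6 and C8 leave as the alkene, and C7 with O9 becomes the aldehyde group.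

The forecaster reasoned that such a step should be costly, since two strong ring bonds would have to be substantially broken at once while the payback from the new double bonds would arrive only afterwards. It thought that the two methyl groups on C5 would ease the carbon-carbon cleavage somewhat, and that growing carbonyl character at C7 would help the carbon-oxygen bond to stretch. Even so, the forecaster expected a barrier like those of thermal fragmentations of this kind in unactivated cyclic ethers. The forecaster argued that the hydrogen arriving at C5 should push the carbon-carbon bond apart, so that this cleavage would be the more advanced and the carbon-oxygen bond would trail slightly. With both ring bonds partly broken and the hydrogen in flight, the transition state was expected to be central.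

Now to the calculation, beginning with geometry. The reacting atoms form a ring of six atoms at the saddle point. The ether bond starts with O9-C6 measuring 1.43 Å at the reactant end of the path, and the optimised saddle point has O9-C6 measuring 2.38 Å at the transition state. The forecast of 2.05 Å for O9-C6 was 0.33 Å too short. The carbon-carbon bond of the ring begins with C5-C8 measuring 1.55 Å at the reactant end of the path and reaches C5-C8 measuring 2.45 Å at the transition state. On this distance, the forecast of 2.25 Å for C5-C8 was 0.20 Å too short. For the hydrogen, C7-H7 at the transition state, 1.19 Å, is shorter than C5-H7, 1.70 Å.

How far has each bond come? A word on definitions: bond orders are Wiberg bond orders in the IAO basis and charges are IAO charges, at B3LYP-D3(BJ)/def2-SVP. For the two ring bonds, O9-C6 stands at 81% of its change in bond order at the transition state, and C5-C8 stands at 78% of its change in bond order. For the hydrogen transfer, C7-H7 stands at 31% of its change in bond order, and C5-H7 stands at 22% of its change in bond order. Over the whole set, the four forming and breaking bonds have made 53% of their change in bond order on average. As to where the saddle point lies, the blind forecast that the transition state would be central holds: the transition state is central.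

Finally your question about the height. By convention, energies are given in electronic energy at ωB97M-V/def2-TZVP//B3LYP-D3(BJ)/def2-SVP in the gas phase, unless something else is named, and a barrier is counted from the minimum at the reactant end of the path. The products lie at a reaction energy of 23.0 kcal/mol in electronic energy between the minima at the two ends of the path at ωB97M-V/def2-TZVP//B3LYP-D3(BJ)/def2-SVP in the gas phase. The climb itself comes out as a barrier of 89.8 kcal/mol in electronic energy above the minimum at the reactant end of the path at ωB97M-V/def2-TZVP//B3LYP-D3(BJ)/def2-SVP in the gas phase. The blind forecast of 68.0 kcal/mol for the barrier in electronic energy above the minimum at the reactant end of the path at ωB97M-V/def2-TZVP//B3LYP-D3(BJ)/def2-SVP in the gas phase was 21.8 kcal/mol too low.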